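`COC/[C:3](C)=[S+:6]/[O-:1].FC(F)(F)[C:8]#[CH:4]`

Look at the bonds to be made, C3-C4 and O1-C8, and at the bonds whose drawn order changes, C3-S6 and C4-C8, in this reaction: `COC/[C:3](C)=[S+:6]/[O-:1].FC(F)(F)[C:8]#[CH:4]>>COC[C@:3]1(C)[S:6][O:1][C:8](C(F)(F)F)=[CH:4]1`. The step drawn here, read from left to right, is a 1,3-dipolar cycloaddition of a sulfine (a thiocarbonyl oxide) to an alkyne.

What are the two molecules, then? On the left you have the sulfine `COC/[C:3](C)=[S+:6]/[O-:1]`. Its carbon, C3, carries a methyl group and a methoxymethyl group and is double-bonded to S6. S6 carries a formal positive charge and is bonded to O1, which carries a formal negative charge. That gives you a chain of three atoms: C3, S6, O1.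

The partner is the alkyne `[CH:4]#[C:8]C(F)(F)F`. Its triple bond joins C8 and C4. C8 carries the trifluoromethyl group, and C4 carries the terminal hydrogen.

Which end of the alkyne meets which end of the chain? You can read it straight from the labels. C3 bonds to C4, the carbon with the hydrogen, and O1 bonds to C8, the carbon with the trifluoromethyl group. S6, the middle atom of the chain, takes no new bond.

And the bonds already there? C3-S6 drops to a single bond, and C4-C8 drops to a double bond. S6-O1 is drawn as a single bond on both sides of the arrow, so the drawing shows you no change there.

What is new in the product `COC[C@@:3]1(C)[CH:4]=[C:8](C(F)(F)F)[O:1][S:6]1`? You now have a neutral five-membered ring holding sulfur, oxygen and three carbons. C3 has become a stereocentre that still bears its methyl and methoxymethyl groups, and the ring's carbon-carbon double bond carries the trifluoromethyl group at one end and the hydrogen at the other.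

Gas phase, electronic energies, barriers from the separated molecules; the geometries come from B3LYP-D3(BJ)/def2-SVP. At B3LYP-D3(BJ)/def2-SVP this step's barrier is 12.0 kcal/mol, at B3LYP-D3(BJ)/def2-TZVP 20.8 kcal/mol: a move by +8.8 kcal/mol. Its class, 511 steps computed alike, has a median of +8.2 kcal/mol for that change, with eight of ten from +6.9 kcal/mol to +9.8 kcal/mol: this step lies inside that span. The barrier at B3LYP-D3(BJ)/def2-SVP with the class's median added came within 1.6 kcal/mol of the barrier at B3LYP-D3(BJ)/def2-TZVP in eight of ten or more of these steps: allow for as much on a next step of the class. This step's own sum, 20.2 kcal/mol, misses its barrier at B3LYP-D3(BJ)/def2-TZVP by 0.6 kcal/mol: within the allowance.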